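`Clc1cccc([C:3]([CH:7]=[C:4]=[O:10])=[O:9])c1.[CH2:2]=[O:1]>>Clc1cccc([C:3]2=[CH:7][C:4](=[O:10])[O:1][CH2:2][O:9]2)c1`

`Clc1cccc([C:3]([CH:7]=[C:4]=[O:10])=[O:9])c1.C[CH:2]=[O:1]>>C[C@H:2]1[O:9][C:3](c2cccc(Cl)c2)=[CH:7][C:4](=[O:10])[O:1]1`

One class holds both reactions shown: taken from left to right as drawn, either one is a [4+2] cycloaddition of an alpha-oxoketene with a carbonyl compound to a 1,3-dioxin-4-one.

The hydrogen member and the methyl member share one left-hand molecule, the alpha-oxoketene. In it a chlorophenyl ring stands on C3, C3 bears the carbonyl oxygen O9, and C7 links C3 to the ketene carbon C4, which carries O10. Its partner on the left-hand side is a carbonyl compound with the double bond C2-O1: formaldehyde in the hydrogen member, acetaldehyde in the methyl member. The right-hand side of each member is one molecule with a six-membered ring. The ring atoms, in sequence, are C3, C7, C4, O1, C2 and O9. Two bonds are new on the right-hand side: O9-C2 and C4-O1. Gone are the double bonds O9-C3, C7-C4 and C2-O1: each of these drops to a single bond. C3-C7 rises to a double bond. The one group changed from member to member stands on C2: a hydrogen in the hydrogen member, a methyl group in the methyl member. On the left-hand side that group sits on the carbonyl carbon C2, bonded to O1; on the right-hand side it sits on the ring carbon C2, between O1 and O9. C2 is itself an atom whose bonds change, in both members.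

Lower means further towards the negative; at 1.0 kcal/mol or less apart, two reaction energies are too close to call; neither the kind of energy nor the medium changes: each number is an electronic reaction energy in the gas phase; either member's reaction energy is a difference between the separate, relaxed molecules of the two sides: right-hand side less left-hand side; reactants and products keep the structures optimised at B3LYP-D3(BJ)/def2-SVP, at whichever level their energy is computed.

The hydrogen member has a reaction energy of -36.6 kcal/mol at B3LYP-D3(BJ)/def2-SVP, the methyl member one of -34.2 kcal/mol; the hydrogen member's reaction energy is the lower of the two, by 2.4 kcal/mol.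

For the reaction energy at ωB97M-V/def2-TZVP the calculation returns -35.0 kcal/mol for the hydrogen member and -32.7 kcal/mol for the methyl member; the hydrogen member's reaction energy is the lower of the two, by 2.3 kcal/mol.

The difference, the methyl member's reaction energy less the hydrogen member's, is what a formal exchange would cost or give: the methyl member's reaction forwards together with the hydrogen member's backwards.

From B3LYP-D3(BJ)/def2-SVP to ωB97M-V/def2-TZVP, +1.6 kcal/mol is the shift of the hydrogen member's reaction energy and +1.5 kcal/mol that of the methyl member's; with its sign, the difference is +2.4 kcal/mol before and +2.3 kcal/mol after the change, 0.1 kcal/mol apart.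

In this class, where 824 pairs of 468 reactions are counted, a pair's difference changes by a median of 0.6 kcal/mol, against 1.3 kcal/mol for a reaction energy alone, both as sizes; in eight pairs out of ten the change is 1.4 kcal/mol or less; ranking is possible at B3LYP-D3(BJ)/def2-SVP for 551 pairs: at ωB97M-V/def2-TZVP the ranking comes out the same in 472, opposite in 1, too close to call in 78; this pair was itself counted.

If a further pair from the class is to be judged, no correction is applied: the difference at B3LYP-D3(BJ)/def2-SVP is taken over at ωB97M-V/def2-TZVP, and eight times out of ten that misses by 1.4 kcal/mol or less; the ranking is kept in 472 of 551 ranked pairs; for a single reaction energy the median shift is 1.3 kcal/mol, two times the difference's 0.6 kcal/mol or more; agreement between the two settings is counted; the accuracy of either level is a separate matter.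

The rule, applied to this pair, misses by 0.1 kcal/mol, within the 1.4 kcal/mol allowed; the ranking is the same both times: the hydrogen member lies lower at B3LYP-D3(BJ)/def2-SVP and at ωB97M-V/def2-TZVP.

How often such an estimate holds was counted on some computed cases of the class; for further cases it may hold less often.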